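In `CCO/[CH:3]=[CH:8]/[O:5][CH2:2]/[CH:9]=[CH:7]/C` an ethoxy group sits on C3 and a methyl group sits on C7. C3 is doubly bonded to C8, and C8 carries the oxygen O5. O5 is joined to the methylene carbon C2, C2 is bonded to C9, and C9 is doubly bonded to C7. Both double bonds are drawn trans. The ethoxy and methyl groups thus stand on the two termini of a chain of six atoms: C3, C8, O5, C2, C9 and C7.

Two paths start from this one structure, and the same bonds change on both. C3-C7 forms and O5-C2 breaks. C8-O5 rises to a double bond and C2-C9 rises to a double bond. C3-C8 drops to a single bond and C9-C7 drops to a single bond. Drawn for the first path, the whole change reads `CCO/[CH:3]=[CH:8]/[O:5][CH2:2]/[CH:9]=[CH:7]/C>>CCO[C@@H:3]([C@H:7](C)[CH:9]=[CH2:2])[CH:8]=[O:5]`. At the transition state the reacting atoms form a ring of six atoms, and the two paths go by the shape of that ring: one is the chair path and the other the boat path. They end at different products, the chair path at `[CH2:2]=[CH:9][C@@H:7](C)[C@@H:3]([CH:8]=[O:5])OCC` and the boat path at `[CH2:2]=[CH:9][C@H:7](C)[C@@H:3]([CH:8]=[O:5])OCC`. These two structures are drawn with the same configuration at C3 and the opposite configuration at C7.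

The forecaster reasoned that both groups could take pseudoequatorial positions in the chair. It reasoned that the two halves of the chair would be staggered, which should keep the repulsion between their filled orbitals small. The boat was expected to eclipse the two halves and to bring C8 and C9 with their hydrogens into close contact. The forecaster argued that this eclipsing would cost energy whatever the substituents. Neither the ethoxy group nor the methyl group was thought to be large enough to punish the chair. The forecaster expected that the chair path would have the lower barrier. The forecaster judged that the gap would be typical for an open-chain, lightly substituted system.

The level is ωB97M-V/def2-TZVP//B3LYP-D3(BJ)/def2-SVP in the gas phase and the energies are given in electronic energy, unless something else is named; a barrier is counted from the reactant at its lowest located minimum. The blind forecast that the chair path would have the lower barrier holds: the barrier in electronic energy above the reactant at its lowest located minimum at ωB97M-V/def2-TZVP//B3LYP-D3(BJ)/def2-SVP in the gas phase on the boat path, 33.0 kcal/mol, is higher than that on the chair path, 28.8 kcal/mol. The size of that gap: the blind forecast of 4.0 kcal/mol for the gap by which the chair path would lie below the other, both barriers taken in electronic energy above the reactant at its lowest located minimum at ωB97M-V/def2-TZVP//B3LYP-D3(BJ)/def2-SVP in the gas phase, came out 0.2 kcal/mol too small, which counts as a hit. Set side by side, the barrier in electronic energy above the reactant at its lowest located minimum at ωB97M-V/def2-TZVP//B3LYP-D3(BJ)/def2-SVP in the gas phase of the boat path lies 4.2 kcal/mol above that of the chair path, and the chair path is favoured over the boat path, of the paths computed.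

The remaining questions concern the products and the transition states. On the product side, the reaction energy in electronic energy between the separate, relaxed molecules of the two sides at ωB97M-V/def2-TZVP//B3LYP-D3(BJ)/def2-SVP in the gas phase on the chair path, -17.0 kcal/mol, and that on the boat path, -17.1 kcal/mol, are about the same. The bonds that change at the two transition states come next, and the bond orders are of Wiberg's kind, in the IAO basis and the charges are IAO charges, at B3LYP-D3(BJ)/def2-SVP. How far has each path taken C3-C7 and O5-C2 at its transition state? The transition state is central in both paths. At the chair transition state, C3-C7 is less advanced than O5-C2, and at the boat transition state, C3-C7 is less advanced than O5-C2. The charges on the atoms of these two bonds belong to the same comparison. The two paths are about the same in the share of its change in bond order that C3-C7 has made, the share of its change in bond order that O5-C2 has made, the charge on C3, the charge on O5, the charge on C2 and the charge on C7, all at the transition state.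

How far does the gap hang on the level of theory? The barrier in electronic energy above the reactant at its lowest located minimum at B3LYP-D3(BJ)/def2-SVP in the gas phase on the boat path, 24.4 kcal/mol, is higher than that on the chair path, 21.6 kcal/mol.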